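The bonds to make and break stand in `COc1cccc(C2([S@@H+:8][SiH2-:5])CC2)c1>>COc1cccc(C2([S:8][SiH3:5])CC2)c1`: Si5-H8 forms and S8-H8 breaks. As drawn, from left to right, this step is a shift of a hydrogen from sulfur to silicon in the Lewis adduct of a silylene with a single thiol molecule, the second half of the insertion into the S-H bond, computed in the gas phase.

On the left, S8 has three neighbours: H8, Si5 and a carbon of the three-membered ring. S8 bears a formal positive charge, and Si5 bears a formal negative charge and two hydrogens. On the right, S8 has two neighbours, Si5 and that same ring carbon, while Si5 holds three hydrogens and both formal charges are gone. The ring carbon also carries a benzene ring with a methoxy group, and this part of the molecule is drawn alike on both sides.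

The saddle point of this step and the minima on both sides were optimised at B3LYP-D3(BJ)/def2-SVP. The three other levels, M06-2X/6-31G(d), M06-2X/def2-TZVP and PBE0-D3(BJ)/def2-SVP, are single points on those structures. How high is the saddle point on the way of H8 from S8 to Si5? How far do the numbers differ from level to level? And what energy separates the two ends of the step?

For all that comes next, energies are given in electronic energy at B3LYP-D3(BJ)/def2-SVP in the gas phase and a barrier is counted from the reactant at its lowest located minimum, unless something else is named.

The differences between levels come ahead of the barriers themselves. The series opens with a change of both functional and basis set: from B3LYP-D3(BJ)/def2-SVP to M06-2X/6-31G(d)//B3LYP-D3(BJ)/def2-SVP the barrier, counted from the reactant at its lowest located minimum, rises by 3.4 kcal/mol; both barriers are in electronic energy in the gas phase. Next stands a level with another basis set: from B3LYP-D3(BJ)/def2-SVP to M06-2X/def2-TZVP//B3LYP-D3(BJ)/def2-SVP the barrier, counted from the reactant at its lowest located minimum, rises by 2.5 kcal/mol; both barriers are in electronic energy in the gas phase. A different functional on the original basis set closes the series: from B3LYP-D3(BJ)/def2-SVP to PBE0-D3(BJ)/def2-SVP//B3LYP-D3(BJ)/def2-SVP the barrier, counted from the reactant at its lowest located minimum, moves by 0.2 kcal/mol: the two values count as about the same; both barriers are in electronic energy in the gas phase.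

Now the barriers, in the same order. For H8 to pass from S8 to Si5, the step has to clear a barrier of 16.6 kcal/mol at B3LYP-D3(BJ)/def2-SVP in the gas phase, in electronic energy, above the reactant at its lowest located minimum. The series continues with a barrier of 20.0 kcal/mol at M06-2X/6-31G(d)//B3LYP-D3(BJ)/def2-SVP in the gas phase, in electronic energy, above the reactant at its lowest located minimum. Next comes a barrier of 19.1 kcal/mol at M06-2X/def2-TZVP//B3LYP-D3(BJ)/def2-SVP in the gas phase, in electronic energy, above the reactant at its lowest located minimum. The series ends with a barrier of 16.4 kcal/mol at PBE0-D3(BJ)/def2-SVP//B3LYP-D3(BJ)/def2-SVP in the gas phase, in electronic energy, above the reactant at its lowest located minimum.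

The two ends of the step remain. The step as a whole carries a -43.3 kcal/mol reaction energy at B3LYP-D3(BJ)/def2-SVP in the gas phase, in electronic energy, between the reactant and the product, each at its lowest located minimum. The series continues with a -46.5 kcal/mol reaction energy at M06-2X/6-31G(d)//B3LYP-D3(BJ)/def2-SVP in the gas phase, in electronic energy, between the reactant and the product, each at its lowest located minimum. Next comes a -45.5 kcal/mol reaction energy at M06-2X/def2-TZVP//B3LYP-D3(BJ)/def2-SVP in the gas phase, in electronic energy, between the reactant and the product, each at its lowest located minimum. The series ends with a -44.1 kcal/mol reaction energy at PBE0-D3(BJ)/def2-SVP//B3LYP-D3(BJ)/def2-SVP in the gas phase, in electronic energy, between the reactant and the product, each at its lowest located minimum.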